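`CC[C:3]#[N+:7][N-:6]C.CC[C:4]#[CH:9]`

The ring to look at is made of five atoms, C3, N7, N6, C4 and C9, at the saddle point of `CC[C:3]#[N+:7][N-:6]C.CC[C:4]#[CH:9]>>CC[c:3]1[n:7][n:6](C)[c:4](CC)[cH:9]1`. As drawn, from left to right, this step is a 1,3-dipolar cycloaddition of a nitrile imine to an alkyne.

Before trusting any number, read the structures with care. C3 carries an ethyl group and is drawn triple-bonded to N7. N7 bears the formal plus charge and is joined to N6, which bears the formal minus charge and a methyl group. In the second molecule, C4 carries an ethyl group and is drawn triple-bonded to C9, which carries a hydrogen. Two bonds form, C3-C9 and N6-C4. On the right of the arrow, the ethyl groups stand on C3 and C4, the methyl group stands on N6, and C9 keeps its hydrogen.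

The saddle point and the minima on both sides were optimised at B3LYP-D3(BJ)/def2-SVP in the gas phase. Every other level named here is a single point on those structures. Three things have to be known. How high is the barrier at the level of the optimisation? What is the reaction energy there? And how far do these numbers differ from level to level?

One convention comes first: unless the sentence names something else, read every energy as electronic energy at B3LYP-D3(BJ)/def2-SVP in the gas phase and every barrier as measured from the separated molecules. For the height of the pass, the calculation gives a 4.4 kcal/mol barrier at B3LYP-D3(BJ)/def2-SVP in the gas phase, in electronic energy, above the separated molecules. Alongside it stands a -111.0 kcal/mol reaction energy at B3LYP-D3(BJ)/def2-SVP in the gas phase, in electronic energy, between the separate, relaxed molecules of the two sides.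

Does the barrier depend on the basis set here? With the basis set exchanged and the functional kept, the calculation has a 3.4 kcal/mol barrier at B3LYP-D3(BJ)/6-31G(d)//B3LYP-D3(BJ)/def2-SVP in the gas phase, in electronic energy, above the separated molecules. The reaction energy for that pairing is a -111.2 kcal/mol reaction energy at B3LYP-D3(BJ)/6-31G(d)//B3LYP-D3(BJ)/def2-SVP in the gas phase, in electronic energy, between the separate, relaxed molecules of the two sides. How large is the shift? In electronic energy in the gas phase, the change from B3LYP-D3(BJ)/def2-SVP to B3LYP-D3(BJ)/6-31G(d)//B3LYP-D3(BJ)/def2-SVP moves the barrier, counted from the separated molecules, by 1.0 kcal/mol: the two values count as about the same.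

The same basis set also appears at B3LYP/6-31G(d), and a sceptic wants that level checked as well. Here the computed values begin with a 9.3 kcal/mol barrier at B3LYP/6-31G(d)//B3LYP-D3(BJ)/def2-SVP in the gas phase, in electronic energy, above the separated molecules. Next to it comes a -104.2 kcal/mol reaction energy at B3LYP/6-31G(d)//B3LYP-D3(BJ)/def2-SVP in the gas phase, in electronic energy, between the separate, relaxed molecules of the two sides. Against the level of the optimisation, in electronic energy in the gas phase, the change from B3LYP-D3(BJ)/def2-SVP to B3LYP/6-31G(d)//B3LYP-D3(BJ)/def2-SVP raises the barrier, counted from the separated molecules, by 4.9 kcal/mol.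

What happens with another functional and another basis set at once? Take PBE0-D3(BJ)/def2-TZVP, where the structures yield a 6.1 kcal/mol barrier at PBE0-D3(BJ)/def2-TZVP//B3LYP-D3(BJ)/def2-SVP in the gas phase, in electronic energy, above the separated molecules. The reaction energy now stands as a -114.8 kcal/mol reaction energy at PBE0-D3(BJ)/def2-TZVP//B3LYP-D3(BJ)/def2-SVP in the gas phase, in electronic energy, between the separate, relaxed molecules of the two sides. The shift needs its own statement: in electronic energy in the gas phase, the change from B3LYP-D3(BJ)/def2-SVP to PBE0-D3(BJ)/def2-TZVP//B3LYP-D3(BJ)/def2-SVP raises the barrier, counted from the separated molecules, by 1.7 kcal/mol.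

One level remains to be asked, M06-2X/6-311+G(d,p). The calculation there returns a 7.9 kcal/mol barrier at M06-2X/6-311+G(d,p)//B3LYP-D3(BJ)/def2-SVP in the gas phase, in electronic energy, above the separated molecules. For the two ends of the step it has a -110.6 kcal/mol reaction energy at M06-2X/6-311+G(d,p)//B3LYP-D3(BJ)/def2-SVP in the gas phase, in electronic energy, between the separate, relaxed molecules of the two sides. And the shift for this last level? In electronic energy in the gas phase, the change from B3LYP-D3(BJ)/def2-SVP to M06-2X/6-311+G(d,p)//B3LYP-D3(BJ)/def2-SVP raises the barrier, counted from the separated molecules, by 3.5 kcal/mol.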